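To see which bonds have to be made and which have to be broken, start from the reaction as drawn: `COC(=O)[C:9](F)=[CH2:8].FC(F)(F)[C:5](=[O:4])[O:1][OH:7]>>COC(=O)[C@@:9]1(F)[CH2:8][O:7]1.FC(F)(F)[C:5]([OH:4])=[O:1]`. As drawn, from left to right, this step is an epoxidation of an alkene by a peracid (the Prilezhaev reaction).

Three bonds have to be made: C8-O7 forms, C9-O7 forms and H7-O4 forms. Two have to be broken: O7-O1 breaks and O7-H7 breaks. Three further bonds keep their two atoms and change order: C8-C9 drops to a single bond, C5-O4 drops to a single bond, and O1-C5 rises to a double bond.

The alkene, `[CH2:8]=[C:9](F)C(=O)OC`, is the methyl ester of a fluorinated acrylic acid. Its double bond joins two quite different carbons. C8 is a plain methylene end that carries two hydrogens and nothing else. C9 carries a fluorine and the methyl ester group, attached through the ester's carbonyl carbon.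

The peracid, `[O:4]=[C:5]([O:1][OH:7])C(F)(F)F`, is trifluoroperacetic acid. Reading along its chain, C5 carries the trifluoromethyl group and the doubly bonded O4, and it is singly bonded to O1. O1 is joined to O7, and O7 is the end of the chain, capped by H7. O7 is the oxygen that the alkene takes up, and H7 is the hydrogen that stays with the acid part on a different oxygen.

New in `COC(=O)[C@@:9]1(F)[CH2:8][O:7]1` is a three-membered ring of C8, C9 and O7, and C9 now bears four different groups. The other product, `[O:1]=[C:5]([OH:4])C(F)(F)F`, is trifluoroacetic acid, with the former H7 on O4 and with O1 as its carbonyl oxygen.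

Electronic energies in the gas phase, barriers from the separated molecules; both levels on geometries from B3LYP-D3(BJ)/def2-SVP. The barrier of this step: 9.8 kcal/mol at B3LYP-D3(BJ)/def2-SVP; 22.1 kcal/mol at ωB97M-V/def2-TZVP; the move, +12.3 kcal/mol. The class's own record, 149 steps computed alike: a median move of +12.4 kcal/mol, eight of ten from +10.9 kcal/mol to +13.4 kcal/mol: this step lies inside that span. A next step of this class computed alike: its barrier at B3LYP-D3(BJ)/def2-SVP plus the class's median, give or take 1.5 kcal/mol, is what to expect at ωB97M-V/def2-TZVP: it held in eight of ten or more of these steps. For this step the sum is 22.2 kcal/mol and the barrier at ωB97M-V/def2-TZVP 22.1 kcal/mol: 0.1 kcal/mol apart, within the allowance.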